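`C[C:9](C)(c1ccccc1Cl)[c:6]1[n:3][o:8][c:7](=O)[o:1]1>>C[C:9](C)(c1ccccc1Cl)[N:3]=[C:6]=[O:1].O=[C:7]=[O:8]`

`C[C:9](C)(c1ccc(F)cc1)[c:6]1[n:3][o:8][c:7](=O)[o:1]1>>C[C:9](C)(c1ccc(F)cc1)[N:3]=[C:6]=[O:1].O=[C:7]=[O:8]`

The pair shown is made of two reactions of a single class: from left to right as drawn, a loss of carbon dioxide from a dioxazolone to an isocyanate (the Lossen type) each time.

The single change between the two structures is the group on C9: a 2-chlorophenyl group in the 2-chlorophenyl member, a 4-fluorophenyl group in the 4-fluorophenyl member. In each reaction the left-hand side is one molecule, a dioxazolone with a five-membered ring, and the right-hand side is two molecules, an isocyanate and carbon dioxide. The ring on the left-hand side runs C6, N3, O8, C7, O1 and back to C6; C7 carries an exocyclic oxygen, and C6 carries C9, which also bears two methyl groups. On the right-hand side the isocyanate chain runs C9, N3, C6, O1, and O8 and C7 stand in the carbon dioxide with the exocyclic oxygen. The bond changes are the same in both reactions. C9-N3 forms. C9-C6, N3-O8 and C7-O1 break. C6-O1 rises to a double bond, and O8-C7 rises to a double bond. The changed group is bonded through a ring carbon to C9 on both sides, and it sits next to an atom whose bonds change: on the left-hand side C9 is joined to C6, on the right-hand side to N3. The halogen lies further off: in the 2-chlorophenyl member the chlorine stands on the ring carbon adjacent to the one bonded to C9, and in the 4-fluorophenyl member the fluorine stands on the ring carbon opposite it.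

Both reaction energies are defined alike: the difference between the separate, relaxed molecules of the two sides, with the left-hand side subtracted; what is compared throughout is the electronic reaction energy at B3LYP-D3(BJ)/def2-SVP; structures are not part of the comparison: reactants and products are the gas-phase ones in both media; lower means more negative or less positive, and a lower member is named only where the two differ by more than 1.0 kcal/mol. For the reaction energy in the gas phase the calculation returns -41.1 kcal/mol for the 2-chlorophenyl member and -41.7 kcal/mol for the 4-fluorophenyl member; neither is named as the lower, since 0.6 kcal/mol is too close to call. In a conductor-like polarizable continuum model of acetonitrile, -39.1 kcal/mol is computed as the reaction energy of the 2-chlorophenyl member, -40.6 kcal/mol as that of the 4-fluorophenyl member, so that the 4-fluorophenyl member lies 1.5 kcal/mol lower. Run the 4-fluorophenyl member's reaction forwards and the 2-chlorophenyl member's backwards, on paper: the energy of that exchange is the 4-fluorophenyl member's reaction energy less the 2-chlorophenyl member's. As the medium changes, the 2-chlorophenyl member's reaction energy shifts by +2.0 kcal/mol, the 4-fluorophenyl member's by +1.1 kcal/mol; the difference reads -0.6 kcal/mol in the gas phase and -1.5 kcal/mol in the conductor-like model of acetonitrile and so changes by 0.9 kcal/mol. For 269 pairs from 190 reactions of the class, the median sizes are 1.1 kcal/mol for the shift of a reaction energy and 0.2 kcal/mol for the change of a difference; in eight pairs out of ten the change stays at 0.5 kcal/mol or less; of 104 pairs with a lower member in the gas phase, that member is still the lower in the conductor-like model of acetonitrile in 96, the other one in none, and the call is too close in 8; this pair was itself counted. In the case of one more pair from this class, take the difference in the conductor-like model of acetonitrile to be its value in the gas phase: within 0.5 kcal/mol of that value eight times out of ten; the ranking is kept in 96 of 104 ranked pairs; the 0.2 kcal/mol of a difference compares with 1.1 kcal/mol for a reaction energy on its own: at least double; agreement between the two settings is counted; the accuracy of the continuum model is a separate matter. This pair's own difference changes by 0.9 kcal/mol between the two settings, outside the rule's 0.5 kcal/mol; and a ranking is possible in the conductor-like model of acetonitrile (the 4-fluorophenyl member lower) but not in the gas phase.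

How often such an estimate holds was counted on some computed cases of the class; for further cases it may hold less often.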